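`CC[C:2]1([Cl:8])[N:7]=[N:9]1>>CC[C:2][Cl:8].[N:7]#[N:9]`

`COC(=O)OC[C:2]1([Cl:8])[N:7]=[N:9]1>>COC(=O)OC[C:2][Cl:8].[N:7]#[N:9]`

One class holds both reactions shown: taken from left to right as drawn, either one is a loss of dinitrogen from a diazirine to a carbene.

The same core stands in both reactions. The left-hand side of each is a single molecule built around a three-membered ring of one carbon and two nitrogen atoms. The ring carbon is C2, and it also bears the chlorine atom Cl8 and a side chain; the ring nitrogens are N7 and N9. The right-hand side of each holds two molecules: dinitrogen, made up of N7 and N9, and the carbene, in which C2 has Cl8 and the side chain as its two neighbours. As drawn, C2-N7 and C2-N9 are gone on the right-hand side, and the ring with them. N7-N9 is drawn as a double bond on the left-hand side and as a triple bond on the right-hand side, and that third bond between the nitrogen atoms is what the right-hand side has and the left-hand side has not.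

One group separates the two members. The side chain starts with a methylene carbon bonded to C2. In the methyl member that carbon carries the methyl group; in the methoxycarbonyloxy member it carries the methoxycarbonyloxy group, through an oxygen atom. On both sides of each reaction the group therefore stands next to C2, on its methylene neighbour, and on no atom whose bonds change.

The reaction energies compared are electronic ones, for the gas phase; reaction energies are ranked with their signs, the more negative being the lower, and not ranked at 1.0 kcal/mol or less apart; the structures of reactants and products were optimised once, at B3LYP-D3(BJ)/def2-SVP, and both levels use them; both reaction energies are defined alike: the difference between the separate, relaxed molecules of the two sides, with the left-hand side subtracted.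

At B3LYP-D3(BJ)/def2-SVP the methyl member shows a reaction energy of 14.6 kcal/mol, the methoxycarbonyloxy member one of 11.4 kcal/mol: the methoxycarbonyloxy member is lower in reaction energy by 3.2 kcal/mol.

Taken at ωB97M-V/def2-TZVP, the reaction energy is 8.7 kcal/mol in the methyl member's case and 5.4 kcal/mol in the methoxycarbonyloxy member's; the difference comes to 3.3 kcal/mol, and the lower value belongs to the methoxycarbonyloxy member.

Run the methoxycarbonyloxy member's reaction forwards and the methyl member's backwards, on paper: the energy of that exchange is the methoxycarbonyloxy member's reaction energy less the methyl member's.

The methyl member's reaction energy shifts by -5.9 kcal/mol between B3LYP-D3(BJ)/def2-SVP and ωB97M-V/def2-TZVP; the methoxycarbonyloxy member's shifts by -6.0 kcal/mol: the difference goes from -3.2 kcal/mol to -3.3 kcal/mol, a change of 0.1 kcal/mol.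

For 102 counted pairs from 78 reactions of the class, by size, reaction energies shift by 6.2 kcal/mol in the median and differences change by 0.4 kcal/mol; eight in ten differences change by no more than 0.9 kcal/mol; ranking is possible at B3LYP-D3(BJ)/def2-SVP for 64 pairs: at ωB97M-V/def2-TZVP the ranking comes out the same in 55, opposite in none, too close to call in 9; the pairs counted for the class include this pair.

For one more pair from the class, estimate the difference at ωB97M-V/def2-TZVP by the one at B3LYP-D3(BJ)/def2-SVP; eight times out of ten the two lie within 0.9 kcal/mol; the lower member stays the lower in 55 of 64 pairs that can be ranked; a difference changes by 0.4 kcal/mol in the median, a reaction energy on its own shifts by 6.2 kcal/mol: at least twice as much; what is measured is the change of level, not the error of either level.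

The rule, applied to this pair, misses by 0.1 kcal/mol, within the 0.9 kcal/mol allowed; and the methoxycarbonyloxy member keeps the lower reaction energy from B3LYP-D3(BJ)/def2-SVP to ωB97M-V/def2-TZVP.

How often such an estimate holds was counted on some computed cases of the class; for further cases it may hold less often.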